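Two molecules, `O=[C:4]=[C:1](F)F` and `C1COC(C[C:7]#[CH:9])O1`, can combine in two ways, and both ways lead to a four-membered ring. In the fluorinated molecule, C4 is the carbonyl carbon, double-bonded to oxygen on one side and to C1 on the other, and C1 carries both fluorine atoms. In the alkyne, the triple bond joins the terminal carbon C9, which bears hydrogen, to C7, which bears a methylene group linked to a five-membered ring with two oxygen atoms. The ring that closes contains C1, C4, C7 and C9 on either path; what differs is which carbon of the triple bond meets which carbon of the fluorinated molecule.

On the unsubstituted carbon to carbonyl carbon path, `O=[C:4]=[C:1](F)F.C1COC(C[C:7]#[CH:9])O1>>O=[C:4]1[C:1](F)(F)[C:7](CC2OCCO2)=[CH:9]1`, C4 bonds to C9 and C1 bonds to C7, which gives `O=C1C=C(CC2OCCO2)C1(F)F`. On the substituted carbon to carbonyl carbon path, `O=[C:4]=[C:1](F)F.C1COC(C[C:7]#[CH:9])O1>>O=[C:4]1[C:1](F)(F)[CH:9]=[C:7]1CC1OCCO1`, C4 bonds to C7 and C1 bonds to C9, which gives `O=[C:4]1[C:7](CC2OCCO2)=[CH:9][C:1]1(F)F`. The two products differ in where the side chain stands: on the ring carbon next to C1 in the one, on the ring carbon next to C4 in the other. In each case C1-C4 drops to a single bond, and the triple bond between C7 and C9 becomes a double bond. Three questions are open. How far have the new bonds come at each transition state? How high is the barrier on each path? Do the two products differ in energy?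

By bond order is meant the Wiberg bond order in the IAO basis, at B3LYP-D3(BJ)/def2-SVP. Take the unsubstituted carbon to carbonyl carbon path up to its transition state. C4-C9 has covered 33% of the way to its product bond order at the transition state of the unsubstituted carbon to carbonyl carbon path, and C1-C7 has covered 7% of the way to its product bond order. The substituted carbon to carbonyl carbon path comes to its transition state with its own pair of new bonds. C4-C7 has covered 36% of the way to its product bond order at the transition state of the substituted carbon to carbonyl carbon path, and C1-C9 has covered 11% of the way to its product bond order.

The energies of the two transition states come next. What follows is electronic energy at ωB97M-V/def2-TZVP on geometries from B3LYP-D3(BJ)/def2-SVP in the gas phase, with each barrier counted from the separated molecules, wherever nothing else is named. In the comparison of the two barriers, going from the substituted carbon to carbonyl carbon path to the unsubstituted carbon to carbonyl carbon path lowers the barrier in electronic energy above the separated molecules at ωB97M-V/def2-TZVP//B3LYP-D3(BJ)/def2-SVP in the gas phase by 4.7 kcal/mol, from 8.4 kcal/mol to 3.7 kcal/mol. On this gap, the unsubstituted carbon to carbonyl carbon path is favoured over the substituted carbon to carbonyl carbon path, of the paths computed.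

What sets the two transition states apart? One question concerns the share of the bond change made at each saddle point. The mean share of their change in bond order that the two forming bonds have made at the transition state of the substituted carbon to carbonyl carbon path, 23%, and that at the transition state of the unsubstituted carbon to carbonyl carbon path, 20%, are about the same. As for the position on the path, the transition state is early in both paths. Is the change shared evenly between the two new bonds? The synchronicity at the transition state of the unsubstituted carbon to carbonyl carbon path, 0.35, is smaller than that at the transition state of the substituted carbon to carbonyl carbon path, 0.46. The carbonyl carbon C4 bonds to C9 on one path and to C7 on the other, and C1 takes the remaining carbon of the triple bond. Which new bond has come further on each path? At the transition state of the unsubstituted carbon to carbonyl carbon path, C1-C7 is less advanced than C4-C9, while at the transition state of the substituted carbon to carbonyl carbon path, C4-C7 is further along than C1-C9.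

The two rings at the end of the paths remain to be compared. The reaction energy in electronic energy between the separate, relaxed molecules of the two sides at ωB97M-V/def2-TZVP//B3LYP-D3(BJ)/def2-SVP in the gas phase on the substituted carbon to carbonyl carbon path, -74.4 kcal/mol, and that on the unsubstituted carbon to carbonyl carbon path, -75.1 kcal/mol, are about the same. In the final comparison, the barrier in electronic energy above the separated molecules at B3LYP-D3(BJ)/def2-SVP in the gas phase on the unsubstituted carbon to carbonyl carbon path, -2.2 kcal/mol, is lower than that on the substituted carbon to carbonyl carbon path, 4.2 kcal/mol.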